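Four bonds have to change in `N#Cc1ccc([C@@H:1]2[CH:2]=[CH:3][CH2:8]2)cc1>>N#Cc1ccc(/[CH:1]=[CH:2]/[CH:3]=[CH2:8])cc1`: C1-C8, C1-C2, C2-C3 and C3-C8. As drawn, from left to right, this step is an electrocyclic ring opening of a cyclobutene.

The reactant `N#Cc1ccc([C@@H:1]2[CH:2]=[CH:3][CH2:8]2)cc1` is a cyclobutene with one aryl substituent. Its four-membered ring is built from C1, C2, C3 and C8. C2 and C3 are the two alkene carbons of the ring, each carrying one hydrogen and joined by the ring's double bond. C8 is a methylene carbon, bonded to C3 and to C1. C1 is a stereocentre, drawn with a defined configuration: it carries one hydrogen, the aryl group and the ring bonds to C2 and C8. The aryl group is a benzene ring with a cyano group at the position opposite C1, and no bond of that ring or of the cyano group changes in this step. C1-C8 lies across the ring from C2-C3, so the bond that breaks and the double bond of the reactant share no atom.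

C1-C8 breaks, and the four-membered ring is lost. C1-C2 rises to a double bond, C3-C8 rises to a double bond, and C2-C3 drops to a single bond. The product `[CH2:8]=[CH:3]/[CH:2]=[CH:1]/c1ccc(C#N)cc1` is an open-chain diene: C1 now bears the aryl group and one hydrogen on a double bond to C2, drawn trans across C1-C2, and C8 is now a terminal methylene end, double-bonded to C3.

The geometries come from B3LYP-D3(BJ)/def2-SVP; the barriers, electronic energies in the gas phase, count from the reactant at its lowest located minimum. At B3LYP/def2-SVP this step's barrier is 27.6 kcal/mol, at B3LYP-D3(BJ)/def2-SVP 27.6 kcal/mol: a move by 0.0 kcal/mol. Of its class 208 steps are computed alike: for them that move has a median of -0.7 kcal/mol, and eight of ten lie between -1.0 kcal/mol and +0.1 kcal/mol: this step lies inside that span. In eight of ten or more of these steps the class's median, added to the barrier at B3LYP/def2-SVP, gave the barrier at B3LYP-D3(BJ)/def2-SVP to within 0.8 kcal/mol: on a next step of the class computed alike allow for that much. For this step the sum is 26.9 kcal/mol and the barrier at B3LYP-D3(BJ)/def2-SVP 27.6 kcal/mol: 0.7 kcal/mol apart, within the allowance.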